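Notes to self on this step. The bonds to make and break in `CC[C@H:9]([CH:4]=[CH2:7])[O:3][C:5](N(C)C)=[CH2:1]>>CC/[CH:9]=[CH:4]/[CH2:7][CH2:1][C:5](N(C)C)=[O:3]`: C1-C7 forms and O3-C9 breaks. That is one new carbon-carbon bond and one lost carbon-oxygen bond, and no other bond of the skeleton is cut.

Start with the reactant. C9 is the stereocentre: it carries an ethyl group, a hydrogen, O3 and the vinyl carbon C4. C4 is double-bonded to C7, a methylene end. O3 is joined to C5, and C5 carries the dimethylamino group and a double bond to C1, the other methylene end. Read as a chain, that gives C1, C5, O3, C9, C4, C7, with a double bond at each end and O3-C9 as the middle one of five bonds. So the two atoms that have to meet, C1 and C7, are the two ends of that chain.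

Now the product. C1-C5 drops to a single bond and C5-O3 rises to a double bond, so C5 ends up as the carbonyl carbon of a dimethylamide group. C4-C7 drops to a single bond and C9-C4 rises to a double bond, drawn trans, with the ethyl group on C9. C9 is an alkene carbon in the product, with one hydrogen, and its stereocentre is gone. C7 and C1 are now two neighbouring methylene groups linking the alkene to the amide carbonyl.

Drawn with curly arrows, this is three electron pairs moved around six atoms, and neither side carries a formal charge. Nothing enters or leaves: the product is an isomer of the reactant.

At the saddle point the reacting atoms C1, C5, O3, C9, C4 and C7 form a ring of six atoms, a chair. How high is that saddle point?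

Each number in a solvent rests on single points at the gas-phase geometries, in electronic energy at B3LYP-D3(BJ)/def2-SVP, and is set against the gas phase; the barrier is counted from the minimum at the reactant end of the path; up to 0.5 kcal/mol counts as about the same. The calculation finds a barrier of 18.0 kcal/mol in the gas phase. In acetonitrile the conductor-like model lowers the barrier by 0.1 kcal/mol and SMD lowers it by 0.2 kcal/mol: both count as about the same as in the gas phase. In toluene the conductor-like model leaves the barrier unchanged to the tenth of a kcal/mol and SMD lowers it by 0.5 kcal/mol: both count as about the same as in the gas phase. Between the two solvents in the conductor-like model the barrier differs by 0.1 kcal/mol, which counts as about the same. Charges are IAO charges. The labelled atoms are the six chain atoms C1, C5, O3, C9, C4 and C7 as drawn, and at them C1-C7 forms, O3-C9 breaks, C5-O3 and C9-C4 rise to double bonds, and C1-C5 and C4-C7 drop to single bonds. At the transition state the labelled atoms bear about as much charge, signs aside, as at the reactant end of the path. In every 100 steps computed alike whose labelled atoms bear about as much charge, signs aside, at the transition state, acetonitrile in the conductor-like model lowers the barrier in 55, raises it in 12 and leaves it about the same in 33: this step belongs to the 33 with about the same barrier; in SMD acetonitrile leaves this step's barrier about the same.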